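Start with what the drawing holds: `c1ccc([N-:9][N+:3]#[CH:7])cc1.C[C:5](c1ncco1)=[O:8]>>C[C@@:5]1(c2ncco2)[N:9](c2ccccc2)[N:3]=[CH:7][O:8]1`. A phenyl ring sits on N9 and a hydrogen on C7, and N3 is bonded to both of these atoms. N3 carries a formal positive charge and N9 a formal negative one. In the other molecule, the carbonyl carbon C5 bears a methyl group and an oxazole ring, and it is double-bonded to O8.

As drawn, from left to right, this step is a 1,3-dipolar cycloaddition of a nitrile imine to a carbonyl group. Partner A is `[CH:7]#[N+:3][N-:9]c1ccccc1`, which bears N3, C7 and N9, and partner B is `C[C:5](=[O:8])c1ncco1`, which bears C5 and O8.

Two bonds have to form, C7-O8 and N9-C5, and they close a ring of five atoms: C5, N9, N3, C7 and O8. O8-C5 drops to a single bond, and C7-N3, triple as drawn, stands double in the product. The drawing leaves the rest open. Does an intermediate lie on the way? How much of each new bond exists at the saddle point? Which partner gives electrons, what does the bending cost, and how high is the climb?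

The first of these has a plain answer: the path runs in one stage. The saddle point has C7-O8 at 1.98 Å and N9-C5 at 2.37 Å at the transition state. For comparison, the ring in the product has C7-O8 at 1.36 Å at the product end of the path and N9-C5 at 1.48 Å.

Distances alone say nothing on how much bonding is present, so bond orders are needed. The bond orders are of Wiberg's kind, in the IAO basis and the charges are IAO charges, at B3LYP-D3(BJ)/def2-SVP. The transition state has C7-O8 with a bond order of 0.31 at the transition state and N9-C5 with a bond order of 0.21. What of the multiple bonds of the partners? The same structure keeps C7-N3 with a bond order of 2.19 and O8-C5 with a bond order of 1.53. The two forming bonds have made 25% of their change in bond order on average, and this is an early transition state.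

Which way does charge move? Partner A has given up 0.11 e of charge at the transition state, and partner B has taken up 0.11 e of charge at the transition state. The frontier orbitals offer a second look: the gap from the HOMO of partner A to the LUMO of partner B at B3LYP-D3(BJ)/def2-SVP, 3.9 eV, is smaller than the gap from the HOMO of partner B to the LUMO of partner A at B3LYP-D3(BJ)/def2-SVP, 5.8 eV.

Now the energies, which need a convention. Unless something else is named, barriers are counted from the complex of the two partners and given in electronic energy, in the gas phase, at ωB97M-V/def2-TZVP//B3LYP-D3(BJ)/def2-SVP. What does the bending cost? Partner A needs 15.9 kcal/mol of electronic energy to distort partner A into its transition-state shape at B3LYP-D3(BJ)/def2-SVP in the gas phase. Partner B needs 4.0 kcal/mol of electronic energy to distort partner B into its transition-state shape at B3LYP-D3(BJ)/def2-SVP in the gas phase. Opposite these costs stands an electronic interaction energy of -18.5 kcal/mol between the two distorted partners at the transition state at B3LYP-D3(BJ)/def2-SVP in the gas phase.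

How high is the climb, then? The calculation arrives at a barrier that comes to 12.4 kcal/mol above the complex of the two partners, in electronic energy at ωB97M-V/def2-TZVP//B3LYP-D3(BJ)/def2-SVP in the gas phase. And where does the step end? Its end lies at a reaction energy of -45.7 kcal/mol between the minima at the two ends of the path, in electronic energy at ωB97M-V/def2-TZVP//B3LYP-D3(BJ)/def2-SVP in the gas phase.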